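A: The problem as set: for `[H]/N=[C:3]1\[NH:8][C:7]1(C)[CH3:2]>>[H]/N=[C:3](\[C:7](C)=[N:8]/[H])[CH3:2]`, how high is the barrier above the reactant, and which of the two breaking bonds, C3-N8 or C2-C7, is further along at the transition state? The convention comes next.

The energies are electronic energies at B3LYP-D3/TZVP in the gas phase, each side as the set optimised it: the energies and the saddle point come from the RGD1 data set, which assigned the saddle point to this reaction with a trained classifier and reports no path followed from it at a DFT level. Ours are the bond orders (Wiberg, IAO basis) and the IAO charges, at B3LYP-D3(BJ)/def2-SVP on the set's geometries. The set lists the step the other way round, so the barrier at the set's level is counted from the set's energies of the saddle point and of the side told here as the reactant.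

B: What do the drawn structures say?

A: The reactant is a three-membered ring of C3, N8 and C7. C3 carries an exocyclic imine nitrogen, and C7 carries two methyl groups, one of them C2. In the product the ring is open and C2 sits on C3. So C2-C7 breaks, C3-N8 breaks and C2-C3 forms, while C7-N8 rises to a double bond. The four reacting atoms form a ring of four at the transition state.

B: And what would one expect without any numbers?

A: The forecaster reasoned that a methyl group bridges poorly and that an alkyl shift should therefore be costly. It thought that the ring opening should offset only part of that cost. The forecaster pictured the ring as largely opened before the methyl could reach C3, and it reasoned that donation from nitrogen should keep the fragments from separating fully. The new bond to the methyl carbon was expected to be long and partial.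

B: How high is the climb, then?

A: The calculation finds a 61.3 kcal/mol barrier above the reactant. On that height: the blind forecast of 38.0 kcal/mol for the barrier came out 23.3 kcal/mol too low.

B: And the other side of the hill?

A: The step comes with a reaction energy of -23.4 kcal/mol. The way back faces an 84.7 kcal/mol reverse barrier above the product.

B: What does the four-atom ring look like?

A: The optimised saddle point has lengths of 1.85 Å for C2-C7 and 2.42 Å for C3-N8 and 2.14 Å for C2-C3 at the transition state. The forecast of 2.00 Å for C3-N8 came out 0.42 Å too short. For the bond to the methyl carbon, the forecast of 2.05 Å for C2-C3 came out 0.09 Å too short, which counts as a hit.

B: How far has each bond come?

A: In shares of the change: C3-N8 has made 79% of its change in bond order, and C2-C7 has made 50% of its change in bond order. For the new bond, C2-C3 has made 32% of its change in bond order.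

B: Do the bond orders of the two breaking bonds say it too?

A: They do: the bond order of C3-N8 at the transition state, 0.26, is smaller than that of C2-C7, 0.51.

In short: a barrier of 61.3 kcal/mol above the reactant at B3LYP-D3/TZVP; C3-N8 further along than C2-C7 at the transition state.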